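`N#CC[C@@H:3]1[CH:5]=[CH:9][S:8]1>>N#CC/[CH:3]=[CH:5]/[CH:9]=[S:8]`

`Fc1ccc([C@H:3]2[CH:5]=[CH:9][S:8]2)cc1>>Fc1ccc(/[CH:3]=[CH:5]/[CH:9]=[S:8])cc1`

The two reactions drawn here belong to one class: read from left to right, each is a four-electron ring opening of a 2H-thiete.

The single change between the two structures is the group on C3: the cyanomethyl member carries a cyanomethyl group there, the 4-fluorophenyl member a 4-fluorophenyl group. Each reactant holds a four-membered ring of three carbons and one sulfur. In that ring, S8 is bonded to C3 and C9, a carbon-carbon double bond joins C9 to C5, and C5 is bonded to C3. C3 is the saturated ring carbon, with one hydrogen and the varied group as its two substituents. In both reactions one bond breaks, S8-C3, and the ring opens. In the same step, C5-C3 rises to a double bond, C9-C5 drops to a single bond and S8-C9 rises to a double bond. The varied group therefore sits directly on an atom of the breaking bond. In the cyanomethyl member, a methylene carbon links C3 to the cyano group; in the 4-fluorophenyl member, a benzene ring carbon is bonded to C3, and fluorine stands on the ring carbon opposite. Each product is an open-chain thioaldehyde, with S8 at one end of the four-atom unit and C3, still bearing its group, at the other.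

Electronic energy and the level B3LYP-D3(BJ)/def2-SVP apply to every barrier here; two barriers that lie 1.0 kcal/mol or less apart count as too close to call; both media use one set of geometries, optimised in the gas phase; for either member a barrier is the height above the reactant at its lowest located minimum.

In the gas phase, the cyanomethyl member has a barrier of 23.2 kcal/mol and the 4-fluorophenyl member one of 14.0 kcal/mol; between the two lies a gap of 9.2 kcal/mol, the 4-fluorophenyl member being the lower.

For the cyanomethyl member the barrier in a conductor-like polarizable continuum model of toluene is 22.4 kcal/mol, for the 4-fluorophenyl member it is 13.1 kcal/mol, a gap of 9.3 kcal/mol with the 4-fluorophenyl member as the lower.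

Going from the gas phase to the conductor-like model of toluene, the barrier of the cyanomethyl member moves by -0.8 kcal/mol, that of the 4-fluorophenyl member by -0.9 kcal/mol; the gap, the 4-fluorophenyl member's barrier less the cyanomethyl member's, goes from -9.2 kcal/mol to -9.3 kcal/mol: a move of 0.1 kcal/mol.

For the 114 pairs counted in this class, which 91 reactions make up, barriers move by 0.6 kcal/mol in the median, gaps by 0.2 kcal/mol, each taken without its sign; in eight of ten pairs the gap moves by 0.5 kcal/mol at most; the order that is called in the gas phase, in 72 pairs, stands in the conductor-like model of toluene in 69, is turned round in none and is too close to call in 3; this pair is among those counted.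

As for a further pair of this class, carry the gap over from the gas phase to the conductor-like model of toluene unchanged and allow 0.5 kcal/mol, which covers eight cases of ten; a single barrier is another matter: its median move, 0.6 kcal/mol, is at least twice the gap's, 0.2 kcal/mol; these numbers leave aside how near the continuum model comes to the truth.

Worked on this pair: a move of 0.1 kcal/mol, within the allowance of 0.5 kcal/mol; the pair's order holds: the 4-fluorophenyl member has the lower barrier in the gas phase and in the conductor-like model of toluene.

How often such an estimate holds was counted on some computed cases of the class; for further cases it may hold less often.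

B3LYP-D3(BJ)/def2-SVP puts the gas-phase barriers too low: on the same geometries ωB97M-V/def2-TZVP gives 29.0 kcal/mol for the cyanomethyl member and 21.6 kcal/mol for the 4-fluorophenyl member.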